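One change only. In `C=[CH:7][NH:1]C` the nitrogen N1 carries a hydrogen; in `C=CN(C)C` a methyl group stands in that place. The other reactant, `O=C(O)O`, is the same in both. I write the hydrogen member out in full: `O[C:4](O)=[O:8].C=[CH:7][NH:1]C>>C=[CH:7][O:8][C:4](O)(O)[NH:1]C`.

Where does the changed group sit? Directly on N1. I read off what N1 does. N1-C4 forms. N1-C7 breaks. The group therefore sits on an atom that takes part in two of the changing bonds. The other new bond is C7-O8, which forms between the vinyl carbon and the carbonyl oxygen. C4-O8 drops to a single bond. The four reacting atoms N1, C4, O8 and C7 form a ring of four atoms at the transition state. The product is one molecule in each member, `C=COC(O)(O)NC` and `C=COC(O)(O)N(C)C`.

My questions. What does the methyl group on N1 do to the barrier? How far has each bond at N1 come at the saddle point in each member? Where does the step come out in energy?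

I need an energy convention now: barriers are counted from the separate reactants, each as the data set optimised it on its own; unless something else is named they are given in electronic energy, in the gas phase, at B3LYP-D3/TZVP. The energies are the RGD1 data set's own, at B3LYP-D3/TZVP; the set assigned each saddle point to its reaction with a trained classifier and reports no path followed from any of them at a DFT level; bond orders and charges are ours, at B3LYP-D3(BJ)/def2-SVP on the data set's geometries.

The barrier is my opening question, and the computed answer is that going from the hydrogen member to the methyl member lowers the barrier in electronic energy at B3LYP-D3/TZVP in the gas phase (above the separate reactants, each as the data set optimised it on its own) by 2.4 kcal/mol, from 52.8 kcal/mol to 50.4 kcal/mol.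

Now the two saddle points. One note on the measure: bond orders are Wiberg bond orders in the IAO basis, at B3LYP-D3(BJ)/def2-SVP on the data set's geometries.

I take the bonds at N1, the atom that bears the changed group. For the hydrogen member, N1-C4 is further along than N1-C7 at the transition state of the hydrogen member. I put the same question to the methyl member: N1-C4 is further along than N1-C7 at the transition state of the methyl member.

Next the two new bonds, set against each other. At the transition state of the hydrogen member, N1-C4 is further along than C7-O8. Then the other one: at the transition state of the methyl member, C7-O8 is less advanced than N1-C4.

How do distances and shares of change compare, member against member? In the optimised structures, the two members are about the same in the N1-C4 distance, the C7-O8 distance, the N1-C7 distance, the share of its change in bond order that N1-C4 has made, the share of its change in bond order that C7-O8 has made and the share of its change in bond order that N1-C7 has made, all at the transition state.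

Where on the scale between reactants and product does the saddle point stand? Here the transition state is late in both members.

My closing question is where the step comes out in energy. The calculation finds a reaction energy of 3.7 kcal/mol in electronic energy at B3LYP-D3/TZVP in the gas phase (between the molecules of the two sides, each as the data set optimised it on its own) for the hydrogen member. Beside it stands a reaction energy of 3.2 kcal/mol in electronic energy at B3LYP-D3/TZVP in the gas phase (between the molecules of the two sides, each as the data set optimised it on its own) for the methyl member. Side by side, the reaction energy in electronic energy at B3LYP-D3/TZVP in the gas phase (between the molecules of the two sides, each as the data set optimised it on its own) for the hydrogen member, 3.7 kcal/mol, and that for the methyl member, 3.2 kcal/mol, are about the same.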